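`c1cc(ccc1CN1c2c(cccc2)O[C@H:3](C1)[C:4](=[O:2])[NH:5][c:6]1c(O)ccc[n:7]1)-n1nccc1`

On one side of the moving bond sits the carbonyl, C4 with O2. C4 also carries C3, the stereocentre of a ring fused to a benzene ring; that ring holds an oxygen on C3 and, one carbon further round, a nitrogen bearing a benzyl group with a pyrazole at its para position. On the other side sits N5, carrying H5 and a pyridine ring through C6. In that pyridine, N7 is bonded to C6, and the ring carbon on the other flank of C6 bears a hydroxyl group. Here is the molecule: `c1cc(ccc1CN1c2c(cccc2)O[C@H:3](C1)[C:4](=[O:2])[NH:5][c:6]1c(O)ccc[n:7]1)-n1nccc1`.

The motion is a rotation about the carbon-nitrogen bond of an N-aryl amide. All that follows comes from one computed path, with its start, saddle point and end. Both geometries and energies were obtained with OrbMol v2 (a neural network potential).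

The drawing gives the start and the end alike and leaves every direction open, and that gives me a list of questions. Which of C6 and H5 faces O2 at each end of the motion? Where do those atoms go midway? Does C4-N5 stretch on the way over? Does N5 fold? Do the carbonyl and C4-C3 take any part? Does the pyridine stay put on N5-C6? And what does the whole turn cost?

The potential mimics ωB97M-V/def2-TZVPD. Now the shape, beginning with the atoms on N5 and where they point.

At the start C6 stands on the side of O2, and at the end H5 does. The dihedral angle O2-C4-N5-C6 moves from about 10° through -82° at the saddle to about 180°. The torsion angle O2-C4-N5-H5 reads 48° at the transition state, against about 165° at the start and about 20° at the end. At the transition state C6 and H5 straddle the carbonyl plane and lean toward O2.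

Next, the bond itself and the centre at its nitrogen end. C4-N5 measures 1.44 Å at the saddle, against 1.38 Å at the start and 1.38 Å at the end. The sum of the three bond angles at N5 reads about 340° in the transition state, against 355° at the start and 357° at the end.

Then the neighbours on the carbonyl carbon. C4-O2 goes from 1.21 Å through 1.20 Å at the saddle point to 1.21 Å. At the start C4-C3 is 1.53 Å, at the transition state 1.52 Å, at the end 1.53 Å.

Last of the shape notes, the pyridine. N5-C6 turns as well on the way; the departure from flat about N5-C6 goes from about 50° at the start to about 25° at the saddle point and to about 60° at the end.

Now the energies. Numbers mean gas-phase electronic energy, counted from the starting form. The climb passes through a saddle point 9.5 kcal/mol above the start. The path started from a single initial conformer. The end lies 2.1 kcal/mol above the start. From there the molecule faces a return barrier of 7.4 kcal/mol. Only one of the two paths over the top was calculated.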